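In the step `C/[C:7](=[CH:5]/[C:2](C(F)(F)F)=[O:9])[O:4][C:6](=O)c1cccc(Cl)c1>>C[C:7](/[CH:5]=[C:2](/C(F)(F)F)[O:9][C:6](=O)c1cccc(Cl)c1)=[O:4]`, O9-C6 has to be made and O4-C6 has to be broken: what does that change at the reacting atoms, and what barrier does the calculation give for it?

The step drawn here, read from left to right, is a 1,5-shift of an acyl group between the two oxygens of an enol ester of a 1,3-dicarbonyl compound.

The reactant is one neutral molecule and the product is an isomer of it. In the reactant, a chain of five atoms links the two oxygens: O4, C7, C5, C2, O9. C7 bears a methyl group and O4, and it is double-bonded to C5. C5 bears one hydrogen and is single-bonded to C2. C2 is the carbon of a ketone: it bears the trifluoromethyl group and is double-bonded to O9. O4 is single-bonded to C6, the acyl carbon. C6 bears a carbonyl oxygen, which is on the list of no bond change, and a chlorophenyl ring, with the chlorine meta to the ring carbon joined to C6. Nothing on the acyl group is altered as drawn; its one change is the oxygen that holds it.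

O9-C6 is the new bond, and O4-C6 is lost. Along the chain, C7-O4 rises to a double bond, C5-C7 drops to a single bond, C2-C5 rises to a double bond and O9-C2 drops to a single bond. What is new in the product is a ketone at C7, with O4 as its oxygen and the methyl group on its carbon, and an enol ester oxygen, O9, on C2, the carbon that bears the trifluoromethyl group.

Electronic energies in the gas phase, barriers from the reactant at its lowest located minimum; both levels on geometries from B3LYP-D3(BJ)/def2-SVP. At B3LYP-D3(BJ)/def2-SVP this step's barrier is 15.8 kcal/mol, at ωB97M-V/def2-TZVP 17.8 kcal/mol: a move by +2.0 kcal/mol. In its class, 160 steps computed alike, the same change comes to +1.8 kcal/mol in the median and to between +1.0 kcal/mol and +2.9 kcal/mol in eight of ten: this step lies inside that span. For a next step of this class computed alike: add the class's median to the barrier at B3LYP-D3(BJ)/def2-SVP and allow for 1.1 kcal/mol: so near the sum came to the barrier at ωB97M-V/def2-TZVP in eight of ten or more of these steps. On this step itself 15.8 kcal/mol with the median added gives 17.6 kcal/mol, 0.2 kcal/mol from the 17.8 kcal/mol at ωB97M-V/def2-TZVP: within that allowance.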